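`C#[C:5][CH:3](C=C)[C-:7]=[NH2+:8]`

C3 in both reactants carries an ethynyl group, attached through C5, and its neighbour C7 belongs to the charged unit that ends in N8. The vinyl member starts from `C#[C:5][CH:3]([C-:7]=[NH2+:8])C=C` and the amino member from `C#[C:5][CH:3](N)[C-:7]=[NH2+:8]`. The one change is the group on C3: a vinyl group in one member, an amino group in the other.

What has to happen at these atoms? C3-C5 breaks and C7-C5 forms, the ethynyl group passing from C3 to C7. C3-C7 rises to a double bond and C7-N8 drops to a single bond, giving `C#[C:5]/[C:7]([NH2:8])=[CH:3]/C=C` and `C#[C:5]/[C:7]([NH2:8])=[CH:3]/N`. At the transition state C3, C5 and C7 form a ring of three atoms, and C7-N8 lies outside it. The varied group stands directly on the atom where C3-C5 is lost.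

What should the change do? The forecaster reasoned that C7 would supply the electron pair for the new bond. It reasoned that C3 would turn electron-deficient as the ethynyl group departs. The lone pair of the amino group should feed into the emptying orbital on C3. A vinyl group would help through allylic conjugation, but that help should be weaker than lone-pair donation. The forecaster assumed that the two reactants would differ little in the way that matters here. The forecaster expected the amino member to have the lower barrier, and it guessed how wide the gap between the two would be.

Energies are given in electronic energy at ωB97M-V/def2-TZVP//B3LYP-D3(BJ)/def2-SVP in the gas phase, unless something else is named, and a barrier is counted from the minimum at the reactant end of the path. The blind forecast that the amino member would have the lower barrier holds: the barrier in electronic energy above the minimum at the reactant end of the path at ωB97M-V/def2-TZVP//B3LYP-D3(BJ)/def2-SVP in the gas phase for the amino member, 30.2 kcal/mol, is lower than that for the vinyl member, 33.7 kcal/mol. In the calculation, the barrier in electronic energy above the minimum at the reactant end of the path at ωB97M-V/def2-TZVP//B3LYP-D3(BJ)/def2-SVP in the gas phase of the amino member lies 3.5 kcal/mol below that of the vinyl member. For the size of that gap, the blind forecast of 5.0 kcal/mol for the gap by which the amino member would lie below the other, both barriers taken in electronic energy above the minimum at the reactant end of the path at ωB97M-V/def2-TZVP//B3LYP-D3(BJ)/def2-SVP in the gas phase, came out 1.5 kcal/mol too large, which counts as a hit.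

What do the two transition states look like? Bond orders are Wiberg bond orders in the IAO basis and charges are IAO charges, at B3LYP-D3(BJ)/def2-SVP. The transition state is central in both members. The group stands on C3. The bond to ask about there is C3-C5, and the share of its change in bond order that C3-C5 has made at the transition state of the vinyl member, 28%, and that at the transition state of the amino member, 33%, are about the same. Then comes the new bond: the share of its change in bond order that C7-C5 has made at the transition state of the vinyl member, 65%, is larger than that at the transition state of the amino member, 57%. Within each member, at the transition state of the vinyl member, C7-C5 is further along than C3-C5, and at the transition state of the amino member, C3-C5 is less advanced than C7-C5.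

Where does the step end? As computed, the reaction energy in electronic energy between the minima at the two ends of the path at ωB97M-V/def2-TZVP//B3LYP-D3(BJ)/def2-SVP in the gas phase for the amino member, -37.0 kcal/mol, is higher than that for the vinyl member, -38.9 kcal/mol.

What charge sits on the three ring atoms? Start with the atom that bears the group: the charge on C3 at the transition state of the vinyl member, -0.10 e, is more negative than that at the transition state of the amino member, 0.02 e. The migrating carbon comes next: the charge on C5 at the transition state of the amino member, -0.04 e, is more negative than that at the transition state of the vinyl member, -0.01 e. At the receiving end, the charge on C7 at the transition state of the amino member, -0.11 e, is more negative than that at the transition state of the vinyl member, -0.07 e.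

Does the charge on one of these atoms go along with the barrier in this pair?

In this pair the lower barrier in electronic energy above the minimum at the reactant end of the path at ωB97M-V/def2-TZVP//B3LYP-D3(BJ)/def2-SVP in the gas phase goes with the more negative charge on C7 at the transition state.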